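I start with the drawing. The reactant is `[H]/N=[C:2]1\CO[CH:6]=[CH:9][NH:8]1`. It is a six-membered ring. C2 carries an exocyclic imine nitrogen and sits between a methylene carbon and N8. The methylene carbon is joined to the ring oxygen, and the oxygen is joined to C6. C6 has a double bond to C9. C9 is joined to N8, which bears a hydrogen.

Now the product, `[H]/N=[C:2]1\CO[CH:6]1/[CH:9]=[N:8]/[H]`. Its ring has four members: C2, the methylene carbon, the oxygen and C6. C2 keeps its exocyclic imine. C6 now bears a side chain made of C9 and N8.

I list the changes. C2-C6 forms. N8-C2 breaks. N8-C9 rises to a double bond. C6-C9 drops to a single bond. So C2 moves from N8 to C6, and the ring contracts.

What would one expect from the structures alone? The forecaster reasoned that the product trades a conjugated ring for a small ring with two isolated imines. It should therefore lie above the reactant, and the transition state should then come late. The forecaster argued that a shift of this kind has no good orbital route. It thought that C6, attached to oxygen, would be a poor nucleophilic end for the new bond. The forecaster expected N8-C2 to stretch before C2-C6 closes. The path should then run in two stages through one transition state. The forecaster expected the climb to be of the size of unassisted shifts of this type.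

Now I walk the path. I fix my conventions before any number: energies are given in electronic energy at B3LYP-D3(BJ)/def2-SVP in the gas phase, unless something else is named, and a barrier is counted from the minimum at the reactant end of the path. On bonding and charge, the bond orders are of Wiberg's kind, in the IAO basis and the charges are IAO charges.

I stop in the middle of the stretch and look at C2, held by N8 on one side and facing C6 on the other: at 50% of the stretch of the path in which the bonds change the electronic energy at B3LYP-D3(BJ)/def2-SVP in the gas phase is 67.1 kcal/mol above the minimum at the reactant end of the path, with C2-C6 at 2.22 Å (bond order 0.09), N8-C2 at 1.58 Å (0.88).

Where is the top? The computed saddle point has its reacting atoms in a ring of four atoms, and the transition state lies at 69% of the stretch of the path in which the bonds change. The climb to it comes out as a 93.1 kcal/mol barrier in electronic energy above the minimum at the reactant end of the path at B3LYP-D3(BJ)/def2-SVP in the gas phase. Single-point energies on the same geometries yield a 91.7 kcal/mol barrier in electronic energy above the minimum at the reactant end of the path at ωB97M-V/def2-TZVP//B3LYP-D3(BJ)/def2-SVP in the gas phase.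

How do the two sigma bonds stand there? In the calculation, N8-C2 and C2-C6 are about equally far along at the transition state.

I go on to the product end and look at the same two contacts of C2 again: at 99% of the stretch of the path in which the bonds change the electronic energy at B3LYP-D3(BJ)/def2-SVP in the gas phase is 54.5 kcal/mol above the minimum at the reactant end of the path, with C2-C6 at 1.64 Å (bond order 0.90), N8-C2 at 2.25 Å (0.06).

Now I settle accounts. On the height of the climb, the blind forecast of 58.0 kcal/mol for the barrier in electronic energy above the minimum at the reactant end of the path at B3LYP-D3(BJ)/def2-SVP in the gas phase lies 35.1 kcal/mol under the calculated value. The blind forecast that the transition state would be late does not hold: judged by how far the bond changes have come, the transition state is central. As for the sequence of the two bonds, the forecast that N8-C2 would change before C2-C6 along the path stays open: the calculation does not settle it. Regarding the profile of the path: the forecast that the path would run in two stages does not hold: the path runs in one stage.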